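Start with what is drawn in `[H]/[N:6]=[CH:3]\CC[C:7](=[CH2:2])[CH3:4]`. At one end of the chain sits an imine: N6 carries one hydrogen and is doubly bonded to C3, which carries one hydrogen too. Two methylene groups link C3 to C7. C7 is the inner carbon of an alkene whose terminal methylene is C2, and it also bears the methyl group C4, one of whose hydrogens is H4. The imine carbon and an alkene with an allylic methyl group thus hang on the same short tether.

The product is `C1C[CH:3]([NH2:6])[CH2:2][C:7]1=[CH2:4]`, a five-membered carbocycle with an amino group on C3 and a methylene group outside the ring on C7. Comparing the two drawings tells which bonds change. C3-C2 forms and closes the carbocycle. N6-H4 forms, while C4-H4 breaks, so the methyl hydrogen ends up on nitrogen. C7-C2 drops to a single bond, C4-C7 rises to a double bond, and C3-N6 drops to a single bond. At the saddle point the reacting atoms H4, C4, C7, C2, C3 and N6 form a ring of six atoms.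

The saddle point and the minima on both sides of it were optimised at B3LYP-D3(BJ)/def2-SVP; the other levels are single points on those geometries. How high is the climb to this saddle point? How does the number differ from one level to another, and what does the dispersion term contribute?

A word on conventions: energies are given in electronic energy at B3LYP-D3(BJ)/def2-SVP in the gas phase, unless something else is named, and a barrier is counted from the minimum at the reactant end of the path. For the imine closing onto its alkene, on the geometries optimised at B3LYP-D3(BJ)/def2-SVP, the saddle point's and those of the minima on both sides, the barrier in electronic energy above the minimum at the reactant end of the path in the gas phase comes to 46.2 kcal/mol at B3LYP-D3(BJ)/def2-SVP, 48.8 kcal/mol at B3LYP/def2-SVP and 49.7 kcal/mol at M06-2X/def2-TZVP.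

The reaction energies belong in a paragraph of their own. With the geometry's own level the ring closure comes with a -10.2 kcal/mol reaction energy in electronic energy between the minima at the two ends of the path at B3LYP-D3(BJ)/def2-SVP in the gas phase. Leaving the dispersion term out yields a -9.6 kcal/mol reaction energy in electronic energy between the minima at the two ends of the path at B3LYP/def2-SVP//B3LYP-D3(BJ)/def2-SVP in the gas phase. The third level gives a -11.7 kcal/mol reaction energy in electronic energy between the minima at the two ends of the path at M06-2X/def2-TZVP//B3LYP-D3(BJ)/def2-SVP in the gas phase.

Now the shifts in the barrier against the geometry's own level, in the same order. As for the dispersion term, at B3LYP-D3(BJ)/def2-SVP, in electronic energy, the D3(BJ) dispersion term lowers the barrier, counted from the minimum at the reactant end of the path, by 2.6 kcal/mol. As for the third level, going from B3LYP-D3(BJ)/def2-SVP to M06-2X/def2-TZVP//B3LYP-D3(BJ)/def2-SVP, in electronic energy in the gas phase, raises the barrier, counted from the minimum at the reactant end of the path, by 3.5 kcal/mol.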